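`C/[N:4]=[C:9](C)/[CH:8]=[C:7](/CC#N)[CH3:1]`

Study notes on this step, structures first. N4 carries a methyl group and is double-bonded to C9. C9 carries a second methyl group and is joined to C8, a carbon with one hydrogen. C8 is double-bonded to C7, and C7 carries a cyanomethyl group plus the methyl carbon C1, which holds H1. The reaction as drawn: `C/[N:4]=[C:9](C)/[CH:8]=[C:7](/CC#N)[CH3:1]>>C[NH:4]/[C:9](C)=[CH:8]\[C:7](CC#N)=[CH2:1]`

Reading both sides, H1-N4 forms and H1-C1 breaks. C1-C7 rises to a double bond and C8-C9 rises to a double bond. C7-C8 drops to a single bond and C9-N4 drops to a single bond.

The step drawn here, read from left to right, is a [1,5] sigmatropic shift of hydrogen from a methyl group, cis to the imine carbon and facing the lone pair of nitrogen, to the nitrogen of a 1-azadiene, giving a dienamine.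

First, what one would expect from the structures alone. The forecaster reasoned that the shift would need a compressed, near-planar chain. It expected the old carbon-hydrogen bond to be largely broken before the new nitrogen-hydrogen bond would be well formed. The forecaster thought that nitrogen would accept the proton better than carbon, and that this would lower the cost. The forecaster judged the cyanomethyl group too remote to count for much. The methyl groups on C9 and N4 were expected to be spectators.

For the end of the step, the forecaster reasoned that an imine should beat its enamine tautomer. A carbon-nitrogen double bond plus a saturated carbon was expected to outweigh an amine plus an extra carbon-carbon double bond. The product should also pay for trading a trisubstituted alkene for a terminal one. The forecaster thought the nitrogen lone pair would win some of that back by conjugating with the new diene. On balance the forecaster expected an uphill step.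

Now the energies. What follows is electronic energy at ωB97M-V/def2-TZVP on geometries from B3LYP-D3(BJ)/def2-SVP in the gas phase, with each barrier counted from the minimum at the reactant end of the path, wherever nothing else is named.

The calculation gives this step a barrier that comes to 27.3 kcal/mol in electronic energy above the minimum at the reactant end of the path at ωB97M-V/def2-TZVP//B3LYP-D3(BJ)/def2-SVP in the gas phase. On the height of the saddle point: the blind forecast of 33.0 kcal/mol for the barrier in electronic energy above the minimum at the reactant end of the path at ωB97M-V/def2-TZVP//B3LYP-D3(BJ)/def2-SVP in the gas phase lies 5.7 kcal/mol over the calculated value.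

Next I go through the kinds of energy one at a time. With zero-point energy included, the step has a barrier that comes to 24.9 kcal/mol in electronic energy with zero-point energy above the minimum at the reactant end of the path at ωB97M-V/def2-TZVP//B3LYP-D3(BJ)/def2-SVP in the gas phase. Enthalpy gives a barrier that comes to 24.1 kcal/mol in enthalpy above the minimum at the reactant end of the path at ωB97M-V/def2-TZVP//B3LYP-D3(BJ)/def2-SVP in the gas phase.

The free energy of activation is the gap in free energy between the saddle point and the reactant, the quantity a rate constant depends on. The harmonic treatment yields a barrier that comes to 26.6 kcal/mol in free energy (harmonic, 1 atm) above the minimum at the reactant end of the path at ωB97M-V/def2-TZVP//B3LYP-D3(BJ)/def2-SVP in the gas phase. With the other standard state, the harmonic case shows a barrier that comes to 26.6 kcal/mol in free energy (harmonic, 1 M) above the minimum at the reactant end of the path at ωB97M-V/def2-TZVP//B3LYP-D3(BJ)/def2-SVP in the gas phase. The low-mode treatment brings a barrier that comes to 25.9 kcal/mol in free energy (low modes after Grimme, 1 atm) above the minimum at the reactant end of the path at ωB97M-V/def2-TZVP//B3LYP-D3(BJ)/def2-SVP in the gas phase. Its counterpart at the other standard state is a barrier that comes to 25.9 kcal/mol in free energy (low modes after Grimme, 1 M) above the minimum at the reactant end of the path at ωB97M-V/def2-TZVP//B3LYP-D3(BJ)/def2-SVP in the gas phase.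

Last, where the step leads. The path ends with a 0.0 kcal/mol reaction energy in electronic energy between the minima at the two ends of the path at B3LYP-D3(BJ)/def2-SVP in the gas phase. The step also carries a 1.0 kcal/mol reaction energy in electronic energy between the minima at the two ends of the path at ωB97M-V/def2-TZVP//B3LYP-D3(BJ)/def2-SVP in the gas phase. The blind forecast of 5.0 kcal/mol for the reaction energy in electronic energy between the minima at the two ends of the path at ωB97M-V/def2-TZVP//B3LYP-D3(BJ)/def2-SVP in the gas phase lies 4.0 kcal/mol over the calculated value.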